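`C[C:8](C)=[N+:7](C1OCCO1)[BH3-:4]>>C[CH:8](C)[N:7](C1OCCO1)[BH2:4]`

`CC(C)[N+:7]([BH3-:4])=[C:8](C)C>>CC(C)[N:7]([BH2:4])[CH:8](C)C`

The pair shown is made of two reactions of a single class: from left to right as drawn, a hydride shift from boron to carbon in the Lewis adduct of a borane and an imine each time.

Both reactions share the same four reacting atoms: boron B4, hydrogen H4, nitrogen N7 and carbon C8. The left-hand side of each is a single molecule with two formal charges. B4 carries three hydrogens, H4 among them, and a formal negative charge. N7 carries a formal positive charge, is bonded to B4 and is joined by a double bond to C8, a carbon bearing two methyl groups. The right-hand side of each is a single molecule with no formal charges, in which B4 carries two hydrogens and C8 carries the former H4. The new bond on the right-hand side is H4-C8; B4-H4 is gone, and C8-N7 drops to a single bond. The one group that is changed stands on N7. In the 1,3-dioxolan-2-yl member it is a five-membered ring with two oxygen atoms, attached through the ring carbon between them. In the isopropyl member it is attached through the carbon bearing its two methyl groups. On both sides of each reaction, this group sits directly on N7, an atom whose bonds change.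

Lower means further towards the negative; at 1.0 kcal/mol or less apart, two reaction energies are too close to call; the four reaction energies are electronic energies, computed for the gas phase; at neither level is a structure relaxed again: reactants and products stand as optimised at B3LYP-D3(BJ)/def2-SVP; right-hand side less left-hand side, taken between the reactant and the product, each at its lowest located minimum: that is either member's reaction energy.

At B3LYP-D3(BJ)/def2-SVP the 1,3-dioxolan-2-yl member shows a reaction energy of -29.5 kcal/mol, the isopropyl member one of -23.5 kcal/mol, so that the 1,3-dioxolan-2-yl member lies 6.0 kcal/mol lower.

At ωB97M-V/def2-TZVP, -29.6 kcal/mol is computed as the reaction energy of the 1,3-dioxolan-2-yl member, -23.7 kcal/mol as that of the isopropyl member; the two differ by 5.9 kcal/mol, with the 1,3-dioxolan-2-yl member the lower.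

Subtracting the 1,3-dioxolan-2-yl member's reaction energy from the isopropyl member's gives the energy of a formal exchange: the isopropyl member's reaction forwards, the 1,3-dioxolan-2-yl member's backwards.

The shifts from B3LYP-D3(BJ)/def2-SVP to ωB97M-V/def2-TZVP are -0.1 kcal/mol (the 1,3-dioxolan-2-yl member) and -0.2 kcal/mol (the isopropyl member); the difference between the two changes by 0.1 kcal/mol, from +6.0 kcal/mol to +5.9 kcal/mol.

For 115 pairs from 80 reactions of the class, signs aside, the median is 0.3 kcal/mol for a reaction energy's shift and 0.3 kcal/mol for a difference's change, and 0.6 kcal/mol bounds the change in eight pairs out of ten; of 79 pairs with a lower member at B3LYP-D3(BJ)/def2-SVP, that member is still the lower at ωB97M-V/def2-TZVP in 74, the other one in none, and the call is too close in 5; this pair is part of that count.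

Given a further pair from this class, estimate the difference at ωB97M-V/def2-TZVP by the one at B3LYP-D3(BJ)/def2-SVP; eight times out of ten the two lie within 0.6 kcal/mol; the ranking is kept in 74 of 79 ranked pairs; in this class one reaction energy alone shifts no more than a difference changes: 0.3 kcal/mol against 0.3 kcal/mol in the median; whether either level is right in itself, these counts do not say.

This pair: a change of 0.1 kcal/mol in the difference, within the 0.6 kcal/mol that covers eight pairs in ten; at B3LYP-D3(BJ)/def2-SVP as at ωB97M-V/def2-TZVP, the lower reaction energy belongs to the 1,3-dioxolan-2-yl member.

How often such an estimate holds was counted on some computed cases of the class; for further cases it may hold less often.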